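Notes to self on one step: `[C@H]1([C@@H](O[C@H](NC(=O)c2ccc(c(c2)F)F)[C@@H]([C@H]1O)[OH:9])C(O)=O)O.c1c[n+:4](ccc1N1CCCC1)[C:8](=O)C(C)C.C(C)(C)C([O-:1])=O>>O=[C:8]([O:9][C@H]1[C@H](O[C@@H](C(=O)O)[C@@H](O)[C@@H]1O)NC(c1ccc(c(F)c1)F)=O)C(C)C.[OH:1]C(=O)C(C)C.C1N(c2cc[n:4]cc2)CCC1`.

First thought on seeing these structures: the forecaster pictured O9 of the sugar ring attacking the activated carbonyl carbon C8, with the isobutyrate acting as a general base on H9. The forecaster was shown the structures, the bonds that change, the method and what was asked, but no number. The drawing shows an acyl transfer from an acyl pyridinium ion to an alcohol, with a carboxylate taking the proton. As drawn, C8 carries N4 in the reactant and O9 in the product, and H9 goes from O9 to O1.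

Barrier first. The forecaster expected a tight ion pair at the outset of the step, with the carboxylate close to the cationic ring. It reasoned that in the gas phase the carboxylate would be a very strong base, so O9 should pick up alkoxide character and become a good nucleophile. The forecaster thought the pyrrolidino group should make C8 a poorer electrophile and the pyridine a poorer leaving group. The isopropyl group should hinder attack at C8, and the amide-bearing ring carbon next to O9 should hinder it too. The forecaster judged that the neutralising of charge would be strongly favourable against all that. It weighed these points and concluded on one figure for the barrier.

Then the lengths. The forecaster expected a single transition state close to a tetrahedral adduct at C8, with O9 largely bonded to C8. It reasoned that such an adduct would hold a pyridine only weakly, so C8-N4 should be noticeably stretched, with the leaving group starting to depart.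

On to the calculation. Both geometries and energies were produced by a neural network potential named OrbMol v2. The potential imitates ωB97M-V/def2-TZVPD. The electronic energies were corrected by a small network taught on similar steps at the potential's target DFT level. The zero is the starting minimum, in gas-phase electronic energy; at the start of the path the molecules form a single complex. GFN2-xTB supplied the Wiberg bond orders.

Overall the step comes with an energy of reaction of -4.7 kcal/mol between the path's two minima, the products lying together as one complex. The height of the step is a 13.4 kcal/mol barrier. The blind forecast of 12.0 kcal/mol for the barrier was 1.4 kcal/mol too low. The barrier counts from a single conformer and arrangement of the partners, and a lower one is not ruled out.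

Now the proton. The optimised structures show O9-H9 measuring 0.99 Å at the reactant end of the path and O9-H9 measuring 1.24 Å at the transition state. On the oxygen of the isobutyrate there is H9-O1 measuring 1.17 Å at the saddle, and then H9-O1 measuring 0.98 Å at the end of the path. The bond orders for this proton are O9-H9 with a bond order of 0.35 at the saddle point and H9-O1 with a bond order of 0.48.

Next the bond that forms at the acyl carbon, with O9-C8 of length 1.38 Å at the path's end and O9-C8 with a bond order of 0.40 at the saddle point. The computed geometry has O9-C8 measuring 1.82 Å at the saddle. The forecast of 1.65 Å for O9-C8 came out 0.17 Å too short.

For the leaving nitrogen, the calculation gives a C8-N4 separation of 1.47 Å at the start of the path and C8-N4 with a bond order of 0.79 at the saddle point. The distance comes out as C8-N4 measuring 1.55 Å at the saddle point. The guess of 1.75 Å for C8-N4 ended up 0.20 Å too long. Zero-point energy is left out of the electronic energies, and a hydrogen moves in this step. Not drawn is a hydrogen bond at all three points, from a hydroxyl hydrogen that stays on its atom to an oxygen (two bonds from O1). A hydrogen bond that is not drawn joins a hydrogen on nitrogen of the substrate that stays on its atom to O1 at the start. At the end of this path the pyridine has left the carbon; a shallow tetrahedral adduct on the way is not ruled out at the reference level.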